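In the reaction `C/[N+:1]([CH2-:3])=[CH:8]/C.C[Se][CH:9]=[CH2:6]>>C[Se][C@H:9]1[CH2:3][N:1](C)[C@@H:8](C)[CH2:6]1`, a methylseleno group sits on C9, one end of the alkene, while C6, the other end, carries hydrogens alone. The partner `[CH2-:3]/[N+:1](C)=[CH:8]\C` is the same in every member. In it, N1 bears a methyl group and links C3, a methylene end with a formal negative charge, to C8, which bears a methyl group of its own. Two bonds form in each member, C8-C6 and C3-C9, and they close a five-membered ring of N1, C3, C9, C6 and C8. C8-N1 drops to a single bond, and C6-C9 drops to a single bond.

The members differ at C9 alone. The alkene is `[CH2:6]=[CH:9]C` in the methyl member, `[CH2:6]=[CH:9]CC#N` in the cyanomethyl member and `[CH2:6]=[CH:9]OC` in the methoxy member. Carbon is the atom bonded to C9 in the methyl and cyanomethyl members, oxygen in the methoxy member and selenium in the methylseleno member. In the cyanomethyl member, a methylene stands between the cyano group and C9.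

The forecaster reasoned that the dipole would add by pushing electron density into the empty orbital of the alkene. It expected that the barrier would follow how low that orbital lay and how polarizable C9 was. The methylseleno group should give the lowest barrier of the four because its polarizability and low-lying empty orbitals would lower that accepting level. The cyanomethyl group should come next because its inductive pull through the methylene would still lower the level somewhat. The methyl group was expected to act as a mild donor with a barrier above those two. The methoxy group would be a strong donor pushing density toward C9, and it should give the highest barrier of the four.

For the energies that now enter, unless the sentence names something else, read every energy as electronic energy at ωB97M-V/def2-TZVP on geometries from B3LYP-D3(BJ)/def2-SVP in the gas phase and every barrier as measured from the separated molecules. The members are compared by their exo transition states, and the endo ones are left out. The blind forecast that the barriers would rise in the order the methylseleno member, the cyanomethyl member, the methyl member and the methoxy member does not hold: in rising order of the barrier in electronic energy above the separated molecules at ωB97M-V/def2-TZVP//B3LYP-D3(BJ)/def2-SVP in the gas phase: the cyanomethyl member, -0.7 kcal/mol; the methylseleno member, 0.6 kcal/mol; the methyl member, 2.5 kcal/mol; the methoxy member, 4.7 kcal/mol. The series covers a range of 5.4 kcal/mol between the lowest and the highest value of the barrier in electronic energy above the separated molecules at ωB97M-V/def2-TZVP//B3LYP-D3(BJ)/def2-SVP in the gas phase in the series.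

What energy separates the two sides of each reaction? In rising order of the reaction energy in electronic energy between the separate, relaxed molecules of the two sides at ωB97M-V/def2-TZVP//B3LYP-D3(BJ)/def2-SVP in the gas phase: the cyanomethyl member, -73.8 kcal/mol; the methylseleno member, -71.5 kcal/mol, and the methyl member, -71.3 kcal/mol, about the same; the methoxy member, -67.7 kcal/mol. Does the reaction energy go along with the barrier here? Among the four members, in every pair that differs in both, the lower barrier in electronic energy above the separated molecules at ωB97M-V/def2-TZVP//B3LYP-D3(BJ)/def2-SVP in the gas phase goes with the lower reaction energy between the separate, relaxed molecules of the two sides; in one further pair the barrier differs though the reaction energy does not.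

Now the distances at the transition state. In rising order of the length of C8-C6 at the transition state: the methoxy member, 2.36 Å; the methylseleno member, 2.40 Å; the methyl member, 2.44 Å; the cyanomethyl member, 2.49 Å. Does the C8-C6 distance go along with the barrier here? Among the four members, in five of the six pairs that differ in both, the lower barrier in electronic energy above the separated molecules at ωB97M-V/def2-TZVP//B3LYP-D3(BJ)/def2-SVP in the gas phase goes with the longer C8-C6 distance at the transition state, in the other one with the shorter.

The other new bond comes next. In rising order of the length of C3-C9 at the transition state: the methyl member, 2.48 Å, and the cyanomethyl member, 2.49 Å, about the same; the methoxy member, 2.53 Å; the methylseleno member, 2.58 Å. Does the C3-C9 distance go along with the barrier here? Among the four members, in three of the five pairs that differ in both, the lower barrier in electronic energy above the separated molecules at ωB97M-V/def2-TZVP//B3LYP-D3(BJ)/def2-SVP in the gas phase goes with the shorter C3-C9 distance at the transition state, in the other two with the longer: the two do not go one way together; in one further pair the barrier differs though that distance does not.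

The bond orders are of Wiberg's kind, in the IAO basis, at B3LYP-D3(BJ)/def2-SVP. On this measure, the transition state is early in all four members. C8-C6 has covered 28% of the way to its product bond order at the transition state of the methoxy member, and C3-C9 has covered 26% of the way to its product bond order. At the transition state of the methoxy member, C8-C6 and C3-C9 are about equally far along. C8-C6 has covered 25% of the way to its product bond order at the transition state of the methylseleno member, and C3-C9 has covered 22% of the way to its product bond order.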